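`[CH2:2]=[N+:3]=[N-:9].COC(=O)[C:6]#[C:8]C(F)(F)F`

Which groups sit at the reacting atoms? In the alkyne, C6 carries the ester group, a methyl ester joined through its carbonyl carbon, and C8 carries the trifluoromethyl group. In the diazo molecule, C2 carries two hydrogens and is bonded to N3, and N9 stands at the far end of the chain. Drawn in full, the step is `[CH2:2]=[N+:3]=[N-:9].COC(=O)[C:6]#[C:8]C(F)(F)F>>COC(=O)[C:6]1=[C:8](C(F)(F)F)[N:9]=[N:3][CH2:2]1`.

The step drawn here, read from left to right, is a 1,3-dipolar cycloaddition of a diazo compound to an alkyne.

What are the two molecules as drawn? The diazo partner, `[CH2:2]=[N+:3]=[N-:9]`, is diazomethane: a chain of three atoms, C2, N3 and N9, linked by two double bonds, with a formal positive charge on N3 and a formal negative charge on N9. The alkyne, `COC(=O)[C:6]#[C:8]C(F)(F)F`, has a triple bond between C6 and C8, and neither of these two carbons bears a hydrogen.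

Which bonds form? Two do. C2-C6 forms, joining the carbon end of the diazo molecule to the carbon that bears the ester group. N9-C8 forms, joining the nitrogen end to the carbon that bears the trifluoromethyl group.

Which bonds of the reactants change their order? C2-N3 drops to a single bond. C6-C8 drops to a double bond. N3-N9 is drawn as a double bond on both sides of the arrow.

What is new in the product? The molecule `COC(=O)[C:6]1=[C:8](C(F)(F)F)[N:9]=[N:3][CH2:2]1` is neutral at every atom and holds a ring of five atoms, closed by the two new bonds. In that ring C2 is a methylene group between N3 and C6, C6 keeps the ester group, and C8 keeps the trifluoromethyl group and now bears N9.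

On geometries from B3LYP-D3(BJ)/def2-SVP throughout: electronic energies in the gas phase, with barriers from the separated molecules.

Between M06-2X/def2-TZVP and ωB97M-V/def2-TZVP this step's barrier moves by -0.9 kcal/mol: from 9.2 kcal/mol to 8.3 kcal/mol.

Among the 226 steps of its class computed alike the median move is -1.9 kcal/mol; between -2.4 kcal/mol and -1.4 kcal/mol lie eight of ten: this step lies over the upper end of that span.

What to allow for on a next step of this class computed alike: 0.5 kcal/mol around the barrier at M06-2X/def2-TZVP with the class's median added, as in eight of ten or more of these steps.

This step's own sum, 7.3 kcal/mol, misses its barrier at ωB97M-V/def2-TZVP by 1.0 kcal/mol: more than the allowance.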